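Which bonds have to be made and which broken in `O=[c:9]1[o:7][c:4](-c2ccccc2)[n:1][n:2]1-c1cccnc1>>O=[C:9]=[O:7].c1ccc([C:4]#[N+:1][N-:2]c2cccnc2)cc1`? You break C4-O7 and N2-C9, and you make no new link between atoms that were apart. The step drawn here, read from left to right, is a loss of carbon dioxide from a 1,3,4-oxadiazol-2(3H)-one to a nitrile imine. Look at the reactant with me. You have a five-membered ring of one oxygen, two nitrogens and two carbons, and a carbonyl oxygen sits outside the ring on one of those carbons. Which carbon is that? It is C9, bonded in the ring to O7 and to N2. What does C4 carry? It is bonded to O7 and N1, and it bears a phenyl ring. N2 bears a pyridine ring, joined through a ring carbon two bonds from the pyridine nitrogen. N1 stands between C4 and N2 and carries no substituent. Now turn to the products. C9 leaves with O7 and the carbonyl oxygen as carbon dioxide, where C9-O7 rises to a double bond. What remains is an open chain in which C4-N1 is drawn as a triple bond. Does that chain carry formal charges? Yes: you find a positive one on N1 and a negative one on N2.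

Each barrier stands above the reactant at its lowest located minimum; the structures are the gas-phase ones throughout, and a solvent model is laid on them in single-point calculations; barriers are told in electronic energy, at B3LYP-D3(BJ)/def2-SVP. The barrier of this step is 52.5 kcal/mol in the gas phase, 51.1 kcal/mol in a conductor-like polarizable continuum model of toluene, a shift of -1.4 kcal/mol with the change of medium. With 111 steps of this class counted, eight of ten shifts lie from -2.8 kcal/mol to -1.4 kcal/mol, around a median of -2.1 kcal/mol; this step, itself counted, lies at the upper edge of that span. For a further step that belongs to this class, its barrier in the gas phase less 2.1 kcal/mol stands for the one in the conductor-like model of toluene, the margin being 0.7 kcal/mol, the farthest that the span runs from its median; what the margin covers is the shift's spread among the counted steps, not a model's error. With this step's own numbers the rule reads 52.5 kcal/mol less 2.1 kcal/mol, or 50.4 kcal/mol, beside 51.1 kcal/mol computed in the conductor-like model of toluene, and that leaves 0.7 kcal/mol, inside the margin; without the 2.1 kcal/mol of the rule the gap is 1.4 kcal/mol.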